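What sits on the atoms that have to meet? The step is drawn as `C/[N:1]=[C:9](\C1CC1)[CH-:6][N+:7]#[C:8]c1ccoc1>>C[n:1]1[c:9](C2CC2)[cH:6][n:7][c:8]1-c1ccoc1`. N1 carries a methyl group and stands in a double bond to C9, which bears a cyclopropyl group. C8 carries a furan ring and stands in a triple bond to N7. C9 and N7 are linked through C6, a carbon with one hydrogen and the formal negative charge, while N7 holds the formal positive charge. The new bond is C8-N1, and it closes the ring N1, C9, C6, N7, C8. The product as drawn has no formal charges. As drawn, from left to right, this step is a ring closure of a C-imidoyl nitrile ylide to an imidazole.

What has to be known? How high the saddle point stands, what energy separates the two ends of the path, and whether those numbers belong to one level alone. The saddle point and the minima on both sides were optimised at B3LYP-D3(BJ)/def2-SVP, and each further level here is a single point on those geometries. Here the level is B3LYP-D3(BJ)/def2-SVP in the gas phase, energies are told in electronic energy and a barrier is measured from the minimum at the reactant end of the path, save where something else is named.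

How high is the saddle point, then? The calculation has a barrier of 1.3 kcal/mol above the minimum at the reactant end of the path, in electronic energy at B3LYP-D3(BJ)/def2-SVP in the gas phase. And the two ends of the path? The step comes out with a reaction energy that comes to -63.7 kcal/mol between the minima at the two ends of the path, in electronic energy at B3LYP-D3(BJ)/def2-SVP in the gas phase.

What happens when the basis set alone is changed? This single point yields a barrier of 1.6 kcal/mol above the minimum at the reactant end of the path, in electronic energy at B3LYP-D3(BJ)/def2-TZVP//B3LYP-D3(BJ)/def2-SVP in the gas phase. For the whole step it brings a reaction energy that comes to -60.4 kcal/mol between the minima at the two ends of the path, in electronic energy at B3LYP-D3(BJ)/def2-TZVP//B3LYP-D3(BJ)/def2-SVP in the gas phase. With B3LYP-D3(BJ)/def2-SVP as the reference, B3LYP-D3(BJ)/def2-TZVP//B3LYP-D3(BJ)/def2-SVP moves the barrier, counted from the minimum at the reactant end of the path, by no more than 0.3 kcal/mol, in electronic energy in the gas phase: the two values count as about the same.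

And when the basis set stays and the functional is changed? Now the saddle point stands at a barrier of 1.3 kcal/mol above the minimum at the reactant end of the path, in electronic energy at PBE0-D3(BJ)/def2-SVP//B3LYP-D3(BJ)/def2-SVP in the gas phase. The two ends of the path are separated by a reaction energy that comes to -71.0 kcal/mol between the minima at the two ends of the path, in electronic energy at PBE0-D3(BJ)/def2-SVP//B3LYP-D3(BJ)/def2-SVP in the gas phase. From B3LYP-D3(BJ)/def2-SVP to PBE0-D3(BJ)/def2-SVP//B3LYP-D3(BJ)/def2-SVP the barrier, counted from the minimum at the reactant end of the path, moves by 0.0 kcal/mol: the two values count as about the same; both barriers are in electronic energy in the gas phase.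

One level remains, and it differs from the geometry's own level in both functional and basis set. What does it give? For the saddle point the calculation has a barrier of 2.1 kcal/mol above the minimum at the reactant end of the path, in electronic energy at M06-2X/6-311+G(d,p)//B3LYP-D3(BJ)/def2-SVP in the gas phase. For the step as a whole there is a reaction energy that comes to -68.7 kcal/mol between the minima at the two ends of the path, in electronic energy at M06-2X/6-311+G(d,p)//B3LYP-D3(BJ)/def2-SVP in the gas phase. With B3LYP-D3(BJ)/def2-SVP as the reference, M06-2X/6-311+G(d,p)//B3LYP-D3(BJ)/def2-SVP moves the barrier, counted from the minimum at the reactant end of the path, by no more than 0.8 kcal/mol, in electronic energy in the gas phase: the two values count as about the same.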